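In `CC1=[N:5][C:9](=[CH2:1])[C:8](=O)O1>>CC1=[N+:5]=[C-:9][CH2:1][C:8](=O)O1`, the bond to make is C8-C1 and the bond to break is C8-C9. By its class are meant the steps of two public data sets, computed anew, that share its pattern of bonds formed, broken and changed in order between the same elements.

The reactant is an oxazolone, a five-membered ring made up of N5, C9, C8, the ring oxygen and the ring carbon that carries the methyl group. N5 is double-bonded to that methyl-bearing carbon and single-bonded to C9. The ring oxygen links the same methyl-bearing carbon to C8. C8 is the lactone carbonyl carbon: it bears a double-bonded oxygen and the ring oxygen, and its third bond goes to C9. C9 has three neighbours, N5, C8 and C1, and its bond to C1 is a double bond outside the ring. C1 is a terminal methylene carbon with two hydrogens, attached to C9 alone.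

In this step, C8 leaves C9 and bonds to C1, taking its carbonyl oxygen and the ring oxygen with it. C9-C1 drops to a single bond, and C9-N5 rises to a double bond. At the saddle point, three of the four labelled atoms form a ring, and a bond that changes lies outside it.

The product has a new six-membered ring, made up of C1, C8, the ring oxygen, the methyl-bearing carbon, N5 and C9. C1 is now a ring methylene between C8 and C9. N5 bears a formal positive charge, with a double bond on each side. C9 bears a formal negative charge and has two neighbours, N5 and C1.

On geometries from B3LYP-D3(BJ)/def2-SVP throughout: electronic energies in the gas phase, with barriers from the minimum at the reactant end of the path. This step's barrier is 75.2 kcal/mol at B3LYP/def2-SVP and 75.0 kcal/mol at B3LYP-D3(BJ)/def2-SVP: it moves by -0.2 kcal/mol. Eight of ten of the 116 steps of its class computed alike show a move between -0.6 kcal/mol and +0.3 kcal/mol, with a median of -0.1 kcal/mol: this step lies inside that span. The class's median move, -0.1 kcal/mol, is small: what counts on a next step of this class computed alike is the allowance: the barrier at B3LYP/def2-SVP with the median added came within 0.5 kcal/mol of the barrier at B3LYP-D3(BJ)/def2-SVP in eight of ten or more of these steps. This step's own sum, 75.1 kcal/mol, misses its barrier at B3LYP-D3(BJ)/def2-SVP by 0.1 kcal/mol: within the allowance; with nothing added the two barriers lie 0.2 kcal/mol apart; this step is itself among the 116 steps counted.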